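The diene `C1[CH:8]=[CH:5][CH:6]=[CH:4]1` has a ring methylene group next to both of its end carbons, C8 and C4, and each of these end carbons carries one hydrogen. In the partner `C[CH:1]=[S:3]`, C1 bears a methyl group and one hydrogen, and S3 is bonded to C1 alone. The product side holds one molecule, `C[C@@H:1]1[C@@H:8]2C[C@@H:4]([CH:6]=[CH:5]2)[S:3]1`. The step drawn here, read from left to right, is a hetero-Diels-Alder reaction of a diene with a thiocarbonyl compound.

Two bonds are new on the product side: C8-C1 forms between one diene end and the methyl-bearing carbon, and C4-S3 forms between the other diene end and sulfur. C1-S3 drops to a single bond. C8-C5 and C6-C4 each drop to a single bond, and C5-C6 rises to a double bond. The new six-membered ring runs through C1, S3, C4, C6, C5 and C8, and the methylene carbon bridges C8 and C4 across it. The methyl group stands on C1 in the product, and C1, C8 and C4 are drawn as stereocentres.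

In this class two molecules become one; a reaction energy here is the product side's energy less the reactant side's, taken between the separate, relaxed molecules of the two sides; geometries, harmonic frequencies and energies are all computed at B3LYP-D3(BJ)/def2-SVP in the gas phase; for the free energies every species is an ideal gas at 1 atm and 298.15 K; the entropy term is minus the temperature times the change of entropy, product side less reactant side, a plus sign for entropy lost. The correction of this step is +18.1 kcal/mol: its reaction energy is -29.4 kcal/mol in electronic energy and -11.3 kcal/mol in free energy. By itself the entropy term is +14.6 kcal/mol: of two molecules' translation and rotation only one molecule's is left in the product; beside the entropy term stands +3.5 kcal/mol of zero-point energy and thermal enthalpy. For the 30,148 computed steps of whatever class in which two molecules become one, the largest with 28 non-hydrogen atoms, the correction has a median of +18.1 kcal/mol, and four in five lie between +16.0 kcal/mol and +19.8 kcal/mol; for a similar step of a class not counted here the rule by the count of molecules says: add 18.1 kcal/mol to its electronic reaction energy; margin 2.1 kcal/mol. That margin comes from the classes counted, most of them cycloadditions, and does not hold for every class: many steps that join two molecules add only about 15 kcal/mol. Narrowed to this class (160 counted steps) the median correction is +17.9 kcal/mol and four in five fall between +16.9 kcal/mol and +18.9 kcal/mol; the step told here stands inside that range. On a further step of the class the estimate of the reaction energy in free energy is its electronic reaction energy plus 17.9 kcal/mol, with a margin of 1.0 kcal/mol (how far that range reaches from its median: at least four in five of the counted steps stay within that margin); such a margin covers the correction alone and says nothing of how accurate either reaction energy is. For this step the estimate by the count of molecules, -11.3 kcal/mol, meets the computed value to the tenth. Worked with the class's median, -29.4 kcal/mol plus 17.9 kcal/mol comes to -11.5 kcal/mol, which lies 0.2 kcal/mol from the computed -11.3 kcal/mol, inside the class's margin of 1.0 kcal/mol; of the two the rule by the count of molecules lands nearer.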